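Start with the drawings: `CO[C:9]1=[C:4](C)[CH2:1][S:7](=O)(=O)[CH2:2]1` and `CCC[C:9]1=[C:4](C)[CH2:1][S:7](=O)(=O)[CH2:2]1`. Each is a five-membered ring with S7, bearing its two oxygens, set between the methylene carbons C1 and C2. C1 is joined to C4, which carries a methyl group, and C2 is joined to C9, which carries the group we are changing: methoxy in one member, propyl in the other. C4 and C9 share the ring double bond. The bonds C1-S7 and C2-S7 break. Sulfur dioxide leaves and a diene remains. The changed group sits on C9, which keeps all its neighbours and stands next to C2, a carbon that gives up its bond to sulfur.

How high is the barrier for each ring? The forecaster reasoned that the lone pair on the methoxy oxygen would spread into the pi system growing over C9 and C2 as the carbon-sulfur bonds stretch. It expected this to bring the transition state down further than a propyl group could. A propyl group should offer only weak stabilisation. The forecaster expected the methoxy member to have the lower barrier by a clear margin.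

Energies are given in electronic energy at ωB97M-V/def2-TZVP//B3LYP-D3(BJ)/def2-SVP in the gas phase, unless something else is named, and a barrier is counted from the reactant at its lowest located minimum. On the barriers themselves, the blind forecast that the methoxy member would have the lower barrier holds: the barrier in electronic energy above the reactant at its lowest located minimum at ωB97M-V/def2-TZVP//B3LYP-D3(BJ)/def2-SVP in the gas phase for the methoxy member, 31.4 kcal/mol, is lower than that for the propyl member, 35.5 kcal/mol. The blind forecast of 2.5 kcal/mol for the gap by which the methoxy member would lie below the other, both barriers taken in electronic energy above the reactant at its lowest located minimum at ωB97M-V/def2-TZVP//B3LYP-D3(BJ)/def2-SVP in the gas phase, came out 1.6 kcal/mol too small, which counts as a hit. From one member to the other, the barrier in electronic energy above the reactant at its lowest located minimum at ωB97M-V/def2-TZVP//B3LYP-D3(BJ)/def2-SVP in the gas phase of the propyl member lies 4.1 kcal/mol above that of the methoxy member. For comparison, the barrier in electronic energy above the reactant at its lowest located minimum at B3LYP-D3(BJ)/def2-SVP in the gas phase for the propyl member, 22.1 kcal/mol, is higher than that for the methoxy member, 17.9 kcal/mol.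

Now the transition states. C2 is the ring carbon joined to C9. The bond to ask about next is C2-S7. In the optimised structures, C2-S7 at the transition state of the methoxy member, 2.08 Å, is shorter than that bond at the transition state of the propyl member, 2.38 Å. The other breaking bond is C1-S7, on the side of the methyl group at C4. The calculation finds that C1-S7 at the transition state of the methoxy member, 2.36 Å, is longer than that bond at the transition state of the propyl member, 2.23 Å. Inside the methoxy member, C1-S7 at the transition state of the methoxy member, 2.36 Å, is longer than C2-S7, 2.08 Å. Inside the propyl member, C1-S7 at the transition state of the propyl member, 2.23 Å, is shorter than C2-S7, 2.38 Å.

A word on how far the bonds have come: by bond order is meant the Wiberg bond order in the IAO basis, at B3LYP-D3(BJ)/def2-SVP. The mean share of their change in bond order that the two breaking bonds have made at the transition state of the propyl member, 55%, is larger than that at the transition state of the methoxy member, 46%. How evenly the two bonds break is the next question. The synchronicity at the transition state of the methoxy member, 0.78, is smaller than that at the transition state of the propyl member, 0.94. As for the position along the path, the transition state is central in both members.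

Both members end as sulfur dioxide and a diene, `C=C(C)C(=C)OC` from the methoxy member and `C=C(C)C(=C)CCC` from the propyl member. The reaction energy in electronic energy between the separate, relaxed molecules of the two sides at ωB97M-V/def2-TZVP//B3LYP-D3(BJ)/def2-SVP in the gas phase for the propyl member, 19.9 kcal/mol, is higher than that for the methoxy member, 14.5 kcal/mol.

And the C1-S7 distance at the transition state, how does it go with the barrier?

In this pair the lower barrier in electronic energy above the reactant at its lowest located minimum at ωB97M-V/def2-TZVP//B3LYP-D3(BJ)/def2-SVP in the gas phase goes with the longer C1-S7 distance at the transition state.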